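`CC(=O)N[C@H]1[C@H]([C@H](O)[C@H](O)CO)[O:1][C:7]([C:5](=[O:3])[N:6]2[CH2:2][C@H](C(=O)O)CC[CH2:4]2)=C[C@@H]1N`

Next to the moving bond sit O3 on the carbonyl carbon C5, the alkene carbon C7 of the dihydropyran ring that holds O1, and the methylenes C2 and C4 on N6 of the piperidine ring. A carboxylic acid sits on the ring carbon bonded to C2, and the far side of the dihydropyran carries an acetamide, an amine and a hydroxylated side chain. The molecule is `CC(=O)N[C@H]1[C@H]([C@H](O)[C@H](O)CO)[O:1][C:7]([C:5](=[O:3])[N:6]2[CH2:2][C@H](C(=O)O)CC[CH2:4]2)=C[C@@H]1N`, and the bond that turns is C5-N6. The motion is a rotation around the bond from carbon to nitrogen in a tertiary amide. Start and end share this drawing, and every bond stays in place. The energies and coordinates were produced by OrbMol v2, which is a neural network potential.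

The forecaster reasoned from the drawing alone. Turning about C5-N6 broke the donation of the nitrogen lone pair into the carbonyl, and in the gas phase, with nothing polar around to stabilise the ground state, that looked like a moderate cost. Conjugation of the carbonyl with the enol ether already competed for that donation, and crowding between the piperidine methylenes and the ring at C7 twisted the ground state somewhat, both of which pointed to a lower barrier, while the electronegative O1 pushed back slightly. An acid able to donate to the pyramidalising nitrogen at the saddle seemed likely to take a little more off. C2 and C4 looked sterically alike, but with C2 on the side of O3 the acid could reach the carbonyl oxygen for an internal hydrogen bond, which mattered in vacuum, whereas the start offered only weaker contacts with O1, and the forecaster placed the end slightly below the start. At the saddle, with resonance lost and N6 pyramidalising, C5-N6 was taken to lengthen.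

The calculation then sets numbers against that reasoning. The measure is gas-phase electronic energy, from the starting minimum, unless noted. The path begins with a climb of 17.5 kcal/mol in electronic energy to the saddle point. The path was traced from a single starting conformer. Thermal corrections give 17.0 kcal/mol as the free energy of activation at 298 K (low modes after Grimme). For the barrier in electronic energy the forecast stood at 15.0 kcal/mol, 2.5 kcal/mol too low. The step ends 1.3 kcal/mol above its start in electronic energy, and the free energy of the step at 298 K comes to 0.8 kcal/mol. That leaves a barrier of 16.2 kcal/mol in electronic energy for the way back. The side of O3 is held by C4 in the form it leaves and by C2 in the form it reaches. The guess for the end minus the start in electronic energy, -1.0 kcal/mol, ended up 2.3 kcal/mol too low. The potential aims to copy ωB97M-V in def2-TZVPD.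

The geometry follows the same path. At the transition state C5-N6 comes to 1.43 Å; it is 1.36 Å in the form it leaves and 1.36 Å in the form it reaches. The guess for the axis at the saddle point, 1.44 Å, lay 0.01 Å too long. At the transition state the angle sum at N6 comes to about 335°; it is 359° in the form it leaves and 359° in the form it reaches. At the transition state both groups on N6 lean toward O3, one on each face of the carbonyl plane. The torsion angle O3-C5-N6-C4 runs from about 5° through 62° at the saddle point to about 165°, and in the form it leaves the torsion O3-C5-N6-C2 is about -165°, at the transition state -67°, in the form it reaches about -5°. C7-C5 turns as well on the way, and the departure from flat about C7-C5 goes from about 45° through about 5° in the transition state to about 55°. C5-C7 stands at 1.50 Å at the saddle, against 1.51 Å in the form it leaves and 1.51 Å in the form it reaches, and C5-O3 reads 1.21 Å at the saddle, against 1.22 Å in the form it leaves and 1.22 Å in the form it reaches. Only one of the two ways over the top was computed.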